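`C/[N:1]=[CH:2]/[CH:5]=[C:8](/c1cccc(F)c1)[O:9][C:3](C)=O>>C[N:1](/[CH:2]=[CH:5]\[C:8](c1cccc(F)c1)=[O:9])[C:3](C)=O`

`C/[N:1]=[CH:2]/[CH:5]=[C:8](/C1CCC1)[O:9][C:3](C)=O>>C[N:1](/[CH:2]=[CH:5]\[C:8](C1CCC1)=[O:9])[C:3](C)=O`

The two reactions drawn here belong to one class: read from left to right, each is a 1,5-shift of an acyl group from oxygen to nitrogen.

Both reactions share one framework. N1 is an imine nitrogen that carries a methyl group and is double-bonded to C2; C2 is joined to C5, C5 is double-bonded to C8, and C8 holds O9, the oxygen of an enol acetate. C3 is the carbonyl carbon of that acetate, and it bears a methyl group and a carbonyl oxygen of its own. In both members N1-C3 is the new bond and O9-C3 is the bond that breaks, and the acetyl group passes from oxygen to nitrogen. Along the chain between these two atoms, C2-C5 rises to a double bond, C8-O9 rises to a double bond, N1-C2 drops to a single bond and C5-C8 drops to a single bond.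

The one group that is changed sits on C8. The bonds drawn as forming and breaking do not touch C8, which stands directly next to O9, an atom of the breaking bond. The 3-fluorophenyl member has a benzene ring in this position, joined through one ring carbon, with fluorine meta to that link. The cyclobutyl member has a saturated four-membered carbon ring, also joined through one ring carbon. Each product is a ketone at C8 that still carries the group of its member, linked through the C2-C5 double bond to N1, now an amide nitrogen bearing the methyl group and the acetyl group.

The two barriers have the same kind of zero: the reactant at its lowest located minimum; all barriers here come from one level, B3LYP-D3(BJ)/def2-SVP, in the gas phase; each structure is optimised at B3LYP-D3(BJ)/def2-SVP, and the harmonic frequencies are computed on it at the same level; a gap is called only where it is larger than 1.0 kcal/mol; a free energy here means 298.15 K and an ideal gas at 1 atm for every molecule.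

The 3-fluorophenyl member comes to a barrier of 7.5 kcal/mol in electronic energy, the cyclobutyl member to one of 8.7 kcal/mol: the 3-fluorophenyl member has the lower barrier, by 1.2 kcal/mol.

For the 3-fluorophenyl member the barrier in free energy is 10.0 kcal/mol, for the cyclobutyl member it is 10.1 kcal/mol; with 0.1 kcal/mol between the two, the barriers are too close to call.

The change from electronic energy to free energy moves the 3-fluorophenyl member's barrier by +2.5 kcal/mol and the cyclobutyl member's by +1.4 kcal/mol; the gap, the cyclobutyl member's barrier less the 3-fluorophenyl member's, goes from +1.2 kcal/mol to +0.1 kcal/mol: a move of 1.1 kcal/mol.

Taking the counted pairs of the class together, 171 pairs of 150 reactions, the median size of a barrier's move is 2.2 kcal/mol, that of a gap's move 0.4 kcal/mol; 1.0 kcal/mol or less is the move of eight gaps in ten; counted over the 103 pairs whose gap is called in electronic energy: the same order in free energy in 92, the other order in none, too close to call in 11; this pair is one of those counted.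

If a further pair of this class is in question, what the gap is in electronic energy serves as the estimate in free energy, and eight of ten stay within 1.0 kcal/mol of that; against a gap's 0.4 kcal/mol, a barrier's own median move is 2.2 kcal/mol: twice as much or more; the 1.0 kcal/mol comes from the spread of the gaps' moves and says nothing of the error of the harmonic treatment.

For this pair the gap's move is 1.1 kcal/mol: beyond the 1.0 kcal/mol that covers eight cases of ten; the pair's order, called in electronic energy, comes too close to call in free energy.

How often such an estimate holds was counted on some computed cases of the class; for further cases it may hold less often.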